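Reading `C/[CH:7]=[CH:2]/[CH:4]=[CH:6]/CO.C[C:8]#[C:9]C#N>>C[C@H:7]1[CH:2]=[CH:4][C@@H:6](CO)[C:9](C#N)=[C:8]1C` from the left, the reacting carbons each carry something a chemist notices straight away. C7 has a methyl group and C6 has a hydroxymethyl group, while C2 and C4, between them, carry only hydrogen. On the alkyne, C8 has a methyl group and C9 has the cyano group. To reach the product, C7-C8 forms and C6-C9 forms, and a six-membered carbon ring closes. In that ring C2-C4 rises to a double bond, C7-C2 and C4-C6 each drop to a single bond, and C8-C9 drops from a triple to a double bond. The methyl and cyano groups end up on the ring double bond between C8 and C9, and C7 and C6 become ring carbons that each keep one hydrogen and their own group.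

As drawn, from left to right, this step is a Diels-Alder reaction with an alkyne as the dienophile.

The saddle point and the minima on both sides were optimised at B3LYP-D3(BJ)/def2-SVP, and at the saddle point the reacting atoms form a ring of six atoms. Anyone who plans a synthesis around a barrier from a paper needs to know which level it came from. So the questions are plain ones. How high is the barrier on these structures? What number comes out when the same structures are taken to other levels? And how far apart do those numbers lie?

For what follows, energies are given in electronic energy at B3LYP-D3(BJ)/def2-SVP in the gas phase and a barrier is counted from the separated molecules, unless something else is named. The geometry's own level puts the step at a barrier of 15.2 kcal/mol in electronic energy above the separated molecules at B3LYP-D3(BJ)/def2-SVP in the gas phase. A single point on the same structures with a second basis set gives a barrier of 18.1 kcal/mol in electronic energy above the separated molecules at B3LYP-D3(BJ)/def2-TZVP//B3LYP-D3(BJ)/def2-SVP in the gas phase. Another functional and basis set on those structures brings a barrier of 19.6 kcal/mol in electronic energy above the separated molecules at M06-2X/6-311+G(d,p)//B3LYP-D3(BJ)/def2-SVP in the gas phase. The remaining single point comes to a barrier of 21.4 kcal/mol in electronic energy above the separated molecules at ωB97X-D/6-311+G(d,p)//B3LYP-D3(BJ)/def2-SVP in the gas phase.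

Now the product side of the ledger, in the same sequence of levels. The starting level finds a reaction energy that comes to -59.3 kcal/mol in electronic energy between the separate, relaxed molecules of the two sides at B3LYP-D3(BJ)/def2-SVP in the gas phase. With the second basis set there is a reaction energy that comes to -53.2 kcal/mol in electronic energy between the separate, relaxed molecules of the two sides at B3LYP-D3(BJ)/def2-TZVP//B3LYP-D3(BJ)/def2-SVP in the gas phase. The next level has a reaction energy that comes to -59.9 kcal/mol in electronic energy between the separate, relaxed molecules of the two sides at M06-2X/6-311+G(d,p)//B3LYP-D3(BJ)/def2-SVP in the gas phase. The remaining one has a reaction energy that comes to -62.0 kcal/mol in electronic energy between the separate, relaxed molecules of the two sides at ωB97X-D/6-311+G(d,p)//B3LYP-D3(BJ)/def2-SVP in the gas phase.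

Back to the barrier, and to the gap between each level and the one that produced the geometry. For the second basis set, going from B3LYP-D3(BJ)/def2-SVP to B3LYP-D3(BJ)/def2-TZVP//B3LYP-D3(BJ)/def2-SVP, in electronic energy in the gas phase, raises the barrier, counted from the separated molecules, by 2.9 kcal/mol. For the next level in the sequence, going from B3LYP-D3(BJ)/def2-SVP to M06-2X/6-311+G(d,p)//B3LYP-D3(BJ)/def2-SVP, in electronic energy in the gas phase, raises the barrier, counted from the separated molecules, by 4.4 kcal/mol. And for the remaining one, going from B3LYP-D3(BJ)/def2-SVP to ωB97X-D/6-311+G(d,p)//B3LYP-D3(BJ)/def2-SVP, in electronic energy in the gas phase, raises the barrier, counted from the separated molecules, by 6.2 kcal/mol.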